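In `Brc1ccc([NH2+:6][BH3-:8])cc1.C[C:9](C(F)(F)F)=[O:7]>>Brc1ccc([NH:6][BH2:8])cc1.C[C@H:9](C(F)(F)F)[OH:7]`, the bonds to be made are H6-O7 and H8-C9, and the bonds to be broken are H6-N6 and B8-H8. As drawn, from left to right, this step is a transfer of two hydrogens from an amine borane to a carbonyl group. The amine borane on the left is a para-bromoaniline whose nitrogen, N6, is bonded to a boron atom, B8. N6 carries two hydrogens, one of them H6, and B8 carries three, one of them H8. As drawn, N6 bears a formal positive charge and B8 a formal negative charge. Its partner is a ketone, trifluoroacetone, whose carbonyl carbon C9 is doubly bonded to O7 and bears a methyl group and a trifluoromethyl group. On the right stand two neutral molecules. One is an aminoborane, with one hydrogen on N6, two hydrogens on B8 and a formal charge on neither atom. The other is a secondary alcohol, in which O7 is a hydroxyl oxygen carrying the former H6 and C9-O7 drops to a single bond. With H8 on it, C9 has four different substituents, and the alcohol is drawn as a single enantiomer. H6 and H8 stand on adjacent atoms on both sides of the step: N6 and B8 on the left, O7 and C9 on the right. A reaction energy here is the product side's energy less the reactant side's, taken between the separate, relaxed molecules of the two sides; the level is B3LYP-D3(BJ)/def2-SVP in the gas phase, for geometries and harmonic frequencies too; throughout this class two molecules become two others; 298.15 K, every species an ideal gas at 1 atm. A correction of +3.6 kcal/mol leads from this step's reaction energy of -31.9 kcal/mol in electronic energy to -28.3 kcal/mol in free energy. By itself the entropy term is +1.8 kcal/mol: no molecule is gained or lost, so little free motion is traded for vibration or back; beside the entropy term stands +1.8 kcal/mol of zero-point energy and thermal enthalpy. Class aside, over 2,071 computed steps in which two molecules become two others, none larger than 23 non-hydrogen atoms, around a median of +1.9 kcal/mol, four in five of the corrections lie from +0.1 kcal/mol to +3.7 kcal/mol; a step of an unknown class can go by this: add 1.9 kcal/mol to its electronic reaction energy, give or take 1.8 kcal/mol. A step run backwards has the opposite correction, though, so that estimate holds only for steps like those counted. The 296 steps counted for this class have their median correction at +2.2 kcal/mol, and four in five of the corrections lie between +1.1 kcal/mol and +2.9 kcal/mol; this step lies over that range. To estimate the reaction energy in free energy of a further step of this class, add 2.2 kcal/mol to its electronic reaction energy and allow 1.1 kcal/mol, that range's farthest reach from its median; what the margin covers is the correction's spread, not the error of a reaction energy. Worked on this step, the rule by the count of molecules gives -30.0 kcal/mol; computed: -28.3 kcal/mol; 1.7 kcal/mol apart, inside the count's margin of 1.8 kcal/mol. Worked with the class's median, -31.9 kcal/mol plus 2.2 kcal/mol comes to -29.7 kcal/mol, 1.4 kcal/mol from the computed -28.3 kcal/mol, outside the class's margin of 1.1 kcal/mol; of the two the class's rule lands nearer.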